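`[H]/N=N/[C:4](=[O:1])[CH2:3][OH:7]`

Six atoms carry the whole change here: O1, C4, H3, C3, O7 and H7, which form a ring of six at the saddle point. The starting compound is `[H]/N=N/[C:4](=[O:1])[CH2:3][OH:7]`, a carbonyl carbon C4 with its oxygen O1, and next to it the carbon C3 that bears H3 and the hydroxyl group O7-H7. The product is `[H]/N=N/C(O)C=O`, where the two carbons have swapped roles. Written with labels, the step is `[H]/N=N/[C:4](=[O:1])[CH2:3][OH:7]>>[H]/N=N/[CH:4]([OH:1])[CH:3]=[O:7]`.

Reading the bonds off the drawings is simple. C3-H3 breaks and C4-H3 forms, so a hydrogen passes from one carbon to its neighbour. O7-H7 breaks and O1-H7 forms, so the hydroxyl hydrogen passes from one oxygen to the other. C3-O7 rises to a double bond, and C4-O1 drops to a single bond. The diazene group on C4 is drawn the same on both sides.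

For somebody who only wants to know whether this swap is within reach, the open points are plain. How high is the barrier? How much does the number depend on the level at which the energy is taken? What does the swap cost between the two ends?

A word on conventions comes before any energy: the level is B3LYP-D3(BJ)/def2-SVP in the gas phase and the energies are given in electronic energy, unless something else is named; a barrier is counted from the minimum at the reactant end of the path. The other two levels are energies taken on those same optimised structures.

The shifts come next. In the calculation, going from B3LYP-D3(BJ)/def2-SVP to M06-2X/def2-TZVP//B3LYP-D3(BJ)/def2-SVP, in electronic energy in the gas phase, raises the barrier, counted from the minimum at the reactant end of the path, by 5.8 kcal/mol. Likewise, going from B3LYP-D3(BJ)/def2-SVP to ωB97M-V/def2-TZVP//B3LYP-D3(BJ)/def2-SVP, in electronic energy in the gas phase, raises the barrier, counted from the minimum at the reactant end of the path, by 5.4 kcal/mol.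

Now the barriers themselves, in the same order: with the saddle point and the minima on both sides kept as optimised at B3LYP-D3(BJ)/def2-SVP, the barrier in electronic energy above the minimum at the reactant end of the path in the gas phase comes to 43.0 kcal/mol at B3LYP-D3(BJ)/def2-SVP, 48.8 kcal/mol at M06-2X/def2-TZVP and 48.4 kcal/mol at ωB97M-V/def2-TZVP.

That leaves the energy between the two ends. The geometry's own level yields a reaction energy of 4.0 kcal/mol in electronic energy between the minima at the two ends of the path at B3LYP-D3(BJ)/def2-SVP in the gas phase. The second level has a reaction energy of 3.3 kcal/mol in electronic energy between the minima at the two ends of the path at M06-2X/def2-TZVP//B3LYP-D3(BJ)/def2-SVP in the gas phase. The third comes out with a reaction energy of 3.6 kcal/mol in electronic energy between the minima at the two ends of the path at ωB97M-V/def2-TZVP//B3LYP-D3(BJ)/def2-SVP in the gas phase.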